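In `O=[C:6]1[CH2:8]/[C:3](=C\OC(F)(F)F)[O:5]1>>O=[C:6]=[O:5].FC(F)(F)OC=[C:3]=[CH2:8]`, what becomes of the bonds C8-C6, O5-C3, C8-C3 and C6-O5, and what barrier does the step have?

As drawn, from left to right, this step is a loss of carbon dioxide from a 4-alkylidene beta-lactone to an allene.

C8-C6 and O5-C3 break, C8-C3 rises to a double bond, and C6-O5 rises to a double bond. The reactant `O=[C:6]1[CH2:8]/[C:3](=C\OC(F)(F)F)[O:5]1` is built on a four-membered ring whose atoms run C6, C8, C3, O5 and back to C6. C6 is the carbonyl carbon of the ring: it carries an oxygen outside the ring through a double bond, and its ring neighbours are C8 and O5. C8 is a methylene group with two hydrogens, standing between C6 and C3. C3 bears no hydrogen. Its ring neighbours are C8 and O5, and outside the ring it has a double bond to a methine carbon that carries no label. That methine carbon bears one hydrogen and a trifluoromethoxy group, attached through the oxygen of that group. O5 is the ring oxygen, with single bonds to C3 and C6 as drawn. The reactant and both products are neutral as drawn.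

One molecule gives two, and the four-membered ring is gone. C6 is now the centre of carbon dioxide `O=[C:6]=[O:5]`, with double bonds to O5 and to its carbonyl oxygen. In the allene `[CH2:8]=[C:3]=COC(F)(F)F`, C3 is the central carbon, with double bonds to C8 and to the methine carbon, and C8 is a terminal methylene group.

Geometries from B3LYP-D3(BJ)/def2-SVP; on them electronic energies in the gas phase, barriers from the reactant at its lowest located minimum.

This step's barrier reads 57.1 kcal/mol at M06-2X/def2-TZVP and 56.0 kcal/mol at ωB97M-V/def2-TZVP, a move by -1.1 kcal/mol.

For that change the class's median is -1.1 kcal/mol over 39 steps computed alike; eight of ten lie between -1.4 kcal/mol and -0.8 kcal/mol; this step lies inside that span.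

In eight of ten or more of these steps the class's median, added to the barrier at M06-2X/def2-TZVP, gave the barrier at ωB97M-V/def2-TZVP to within 0.3 kcal/mol: on a next step of the class computed alike allow for that much.

On this step itself 57.1 kcal/mol with the median added gives 56.0 kcal/mol, 0.0 kcal/mol from the 56.0 kcal/mol at ωB97M-V/def2-TZVP: within that allowance; with nothing added the two barriers lie 1.1 kcal/mol apart; this step is one of the 39 steps counted.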